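`[CH2:3]=[N+:2]=[N-:1].CCC[C:6]#[C:8]C`

Five atoms make up the ring in which the bonds change: N1, N2 and C3 of `[CH2:3]=[N+:2]=[N-:1]`, plus C6 and C8 of `CCC[C:6]#[C:8]C`. Reading the three-atom molecule: C3 is the methylene end, N2 sits in the middle with the formal plus charge, and N1 is the terminal nitrogen with the formal minus charge. In the other molecule, C6 and C8 share the triple bond; C6 carries the propyl chain and C8 the methyl group. Each end of the three-atom molecule must bond to one carbon of the triple bond, and that can be done in two ways. Note to self: the labels stay with the atoms on both paths, and C6 is always the carbon with the propyl chain.

One pairing joins C3 to C6 and N1 to C8, and this is path 2: `[CH2:3]=[N+:2]=[N-:1].CCC[C:6]#[C:8]C>>CCC[C:6]1=[C:8](C)[N:1]=[N:2][CH2:3]1`. Its product is `CCC[C:6]1=[C:8](C)[N:1]=[N:2][CH2:3]1`, where the ring runs C3, C6, C8, N1, N2 and back to C3, with the methyl-bearing carbon bonded to N1. The other pairing swaps the partners, joining C3 to C8 and N1 to C6, and this is path 1: `[CH2:3]=[N+:2]=[N-:1].CCC[C:6]#[C:8]C>>CCC[C:6]1=[C:8](C)[CH2:3][N:2]=[N:1]1`. Its product is `CCC[C:6]1=[C:8](C)[CH2:3][N:2]=[N:1]1`, where the ring runs C3, C8, C6, N1, N2 and back to C3, with the propyl-bearing carbon bonded to N1. Two bonds form on each path, and each product holds a ring of five members. In both products C3-N2 drops to a single bond, and C6-C8 is drawn double where the starting molecule has it triple. The atoms are the same on the two paths; what differs is which end meets which carbon.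

By bond order is meant the Wiberg bond order in the IAO basis, at B3LYP-D3(BJ)/def2-SVP. Then the open questions. How long are the two new bonds at each transition state, and how far has each come? Where does each transition state stand between its two sides? How high is each barrier, and can the two barriers be told apart?

Take path 2. The optimised structure of its saddle point has C3-C6 at 2.24 Å and N1-C8 at 2.35 Å at the transition state of path 2. How far have these two bonds come by bond order? C3-C6 stands at 30% of its change in bond order, and N1-C8 stands at 22% of its change in bond order.

Now the swapped pairing. Path 1 has C3-C8 at 2.25 Å and N1-C6 at 2.34 Å at the transition state of path 1. And the progress of its two new bonds, again by bond order? C3-C8 stands at 30% of its change in bond order, and N1-C6 stands at 22% of its change in bond order. Where do the two saddle points stand along their paths? The transition state is early in both paths.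

Both barriers start from the same two molecules, and the energies come in here. What follows is electronic energy at ωB97M-V/def2-TZVP on geometries from B3LYP-D3(BJ)/def2-SVP in the gas phase, with each barrier counted from the separated molecules, wherever nothing else is named. Side by side in the calculation, the barrier in electronic energy above the separated molecules at ωB97M-V/def2-TZVP//B3LYP-D3(BJ)/def2-SVP in the gas phase on path 2, 19.5 kcal/mol, and that on path 1, 19.7 kcal/mol, are about the same. As a single gap, the barrier in electronic energy above the separated molecules at ωB97M-V/def2-TZVP//B3LYP-D3(BJ)/def2-SVP in the gas phase of path 1 and that of path 2 lie 0.2 kcal/mol apart, which counts as about the same. For the fork itself, path 2 and path 1 lie too close to name a winner.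

What about the other end of each path, the two products? By the calculation, the reaction energy in electronic energy between the separate, relaxed molecules of the two sides at ωB97M-V/def2-TZVP//B3LYP-D3(BJ)/def2-SVP in the gas phase on path 2, -56.0 kcal/mol, and that on path 1, -56.3 kcal/mol, are about the same. And how does the pair of barriers look with energies taken at the level of the geometries? As computed, the barrier in electronic energy above the separated molecules at B3LYP-D3(BJ)/def2-SVP in the gas phase on path 2, 16.2 kcal/mol, and that on path 1, 16.4 kcal/mol, are about the same.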